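`CC(C)[C@]1(C)C[C@@H:7]2[CH:8]=[N:9][C@@:3]1(C)[N:1]=[N:5]2>>CC(C)[C@]1(C)C[CH:7]=[CH:8][N:9]=[C:3]1C.[N:5]#[N:1]`

`CC1(C)C[C@H:7]2[CH:8]=[N:9][C@:3]1(C)[N:1]=[N:5]2>>CC1(C)C[CH:7]=[CH:8][N:9]=[C:3]1C.[N:5]#[N:1]`

The two reactions shown share their class: either one, taken from left to right as drawn, is a retro-Diels-Alder loss of dinitrogen from the bridged adduct of an azine and an alkene or allene.

One swap separates the two structures: the isopropyl member has an isopropyl group where the methyl member has a methyl group. Left-hand side, each member: one bridged bicyclic molecule. C3 and C7 are the bridgeheads, linked by three two-atom bridges: N1 and N5, then N9 and C8, then a pair of carbons, a quaternary carbon and a methylene. Right-hand side, each member: two molecules, dinitrogen and a six-membered ring holding one nitrogen, N9.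

The bond changes are the same in both members. C3-N1 and N5-C7 are gone. N1-N5 rises to a triple bond. C3-N9 rises to a double bond, C7-C8 rises to a double bond, and C8-N9 drops to a single bond.

The swapped group stands on the quaternary carbon, which carries one further methyl group in both members. On the left-hand side that carbon is bonded to C3, an atom whose bonds change, and the methylene separates it from C7. On the right-hand side it is a ring atom with the same two neighbours, C3 and the methylene, so the group again stands next to C3.

For both members the reaction energy is taken between the separate, relaxed molecules of the two sides, right-hand side less left-hand side; two reaction energies within 1.0 kcal/mol of each other are too close to call; otherwise the more negative one is named as the lower; structures are not part of the comparison: reactants and products are those optimised at B3LYP-D3(BJ)/def2-SVP for both levels; what is compared throughout is the electronic reaction energy in the gas phase.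

At B3LYP-D3(BJ)/def2-SVP the reaction energy of the isopropyl member is -33.1 kcal/mol and that of the methyl member -31.9 kcal/mol; the difference comes to 1.2 kcal/mol, and the lower value belongs to the isopropyl member.

At B3LYP-D3(BJ)/def2-TZVP the isopropyl member shows a reaction energy of -39.5 kcal/mol, the methyl member one of -38.1 kcal/mol, so that the isopropyl member lies 1.4 kcal/mol lower.

Subtracting the isopropyl member's reaction energy from the methyl member's gives the energy of a formal exchange: the methyl member's reaction forwards, the isopropyl member's backwards.

On going from B3LYP-D3(BJ)/def2-SVP to B3LYP-D3(BJ)/def2-TZVP the reaction energy of the isopropyl member shifts by -6.4 kcal/mol, the one of the methyl member by -6.2 kcal/mol; the difference was +1.2 kcal/mol and becomes +1.4 kcal/mol: a change of 0.2 kcal/mol.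

The count for this class covers 416 pairs built from 385 reactions: by size, reaction energies shift by 5.7 kcal/mol in the median and differences change by 0.2 kcal/mol; eight in ten differences change by no more than 0.5 kcal/mol; ranking is possible at B3LYP-D3(BJ)/def2-SVP for 191 pairs: at B3LYP-D3(BJ)/def2-TZVP the ranking comes out the same in 182, opposite in none, too close to call in 9; this pair is one of the pairs counted for the class.

Looking ahead to the next pair of this class, take the difference as it stands at B3LYP-D3(BJ)/def2-SVP and use that value at B3LYP-D3(BJ)/def2-TZVP: eight pairs out of ten stay within 0.5 kcal/mol; the lower member stays the lower in 182 of 191 pairs that can be ranked; one reaction energy alone shifts by 5.7 kcal/mol in the median, at least double the 0.2 kcal/mol of a difference; the 0.5 kcal/mol reflects how the differences scatter, not how accurate either level is.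

In this pair the difference changes by 0.2 kcal/mol, within the rule's 0.5 kcal/mol; the isopropyl member stays the lower member, at B3LYP-D3(BJ)/def2-SVP and at B3LYP-D3(BJ)/def2-TZVP.

How often such an estimate holds was counted on some computed cases of the class; for further cases it may hold less often.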